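Structures first, starting with the groups on the reacting atoms: `C[C:2]#[N+:1][CH-:5]/[C:9](C)=[N:4]/c1ccc(C(F)(F)F)cc1>>C[c:2]1[n:1][cH:5][c:9](C)[n:4]1-c1ccc(C(F)(F)F)cc1`. C2 carries a methyl group and is joined to N1 by a triple bond. N1 bears the formal plus and links on to C5, a carbon with one hydrogen and the formal minus. C5 is bonded to C9, which carries the second methyl group and a double bond to N4. N4 carries the aryl group, a phenyl ring with a trifluoromethyl group para to the nitrogen. So the left side is an open chain running C2, N1, C5, C9, N4, with a methyl group at each of C2 and C9, a hydrogen at C5, the aryl group at N4, and nothing on N1 beyond its two chain neighbours.

Now the right side. The product `C[c:9]1[cH:5][n:1][c:2](C)[n:4]1-c1ccc(C(F)(F)F)cc1` has no formal charges as drawn and holds a five-membered ring with two nitrogens. Both methyl groups, the ring hydrogen and the aryl group stay on the atoms that carried them on the left. The aryl ring is untouched on both sides of the arrow, with its trifluoromethyl group still para to the nitrogen. The two ends of the chain, C2 and N4, are now bonded to each other. N4 ends up with three neighbours: C2, C9 and the aryl carbon. C2 also has three: N1, N4 and the methyl carbon. Nothing leaves and nothing comes in, so the two sides are isomers. The open question is how high the saddle point between these two structures stands.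

Energies are electronic, at B3LYP-D3(BJ)/def2-SVP; the barrier is counted from the minimum at the reactant end of the path; each number in a solvent rests on single points at the gas-phase geometries and is set against the gas phase; 0.5 kcal/mol or less counts as about the same. The calculation finds for this step a barrier of 1.2 kcal/mol in the gas phase. In the conductor-like model acetonitrile raises the barrier by 1.1 kcal/mol and toluene raises it by 0.6 kcal/mol. In SMD acetonitrile raises the barrier by 1.1 kcal/mol and toluene raises it by 0.6 kcal/mol. For each solvent the two continuum models, the conductor-like one and SMD, give barriers within 0.5 kcal/mol of each other. By charge is meant the IAO charge. The labelled atoms as drawn are C2, N1, C5, C9 and N4, the atoms of the chain: C2-N4 forms, C5-C9 rises to a double bond, C9-N4 drops to a single bond, and C2-N1 drops from a triple to a double bond. The labelled atoms bear about as much charge, whatever its sign, at the transition state as at the reactant end of the path. Take 100 steps computed alike whose labelled atoms bear about as much charge, signs aside, at the transition state: acetonitrile in the conductor-like model lowers the barrier in 46 of them, leaves it about the same in 36 and raises it in 18; this step is among the 18 with the higher barrier; in SMD acetonitrile raises this step's barrier.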